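The ring of atoms in which the bonds change belongs to the saddle point of `Cl[C:9]1=[CH:6][CH:3]=[CH:4]C1.N#C[C:2]#[C:7]C#N>>N#C[C:2]1=[C:7](C#N)[C@@H:4]2C[C@@:9]1(Cl)[CH:6]=[CH:3]2`, and it holds six reacting atoms. The step drawn here, read from left to right, is a Diels-Alder reaction with an alkyne as the dienophile. Its members, in order around the ring, are C9, C6, C3, C4, C7 and C2. The diene is `Cl[C:9]1=[CH:6][CH:3]=[CH:4]C1`, a chlorinated cyclopentadiene. C9 and C6 share one of its double bonds, C3 and C4 share the other, and a single bond joins C6 to C3. The fifth atom of its ring is an unlabelled methylene carbon, bonded to both C9 and C4, the two ends of the diene. C9 carries the chlorine atom, while C6, C3 and C4 carry one hydrogen each, so the two ends of the diene differ in what they bear. The alkyne is `N#C[C:2]#[C:7]C#N`, dicyanoacetylene. C2 and C7 share its triple bond, and each of them bears one cyano group. Two bonds form: C9-C2 and C4-C7. C9-C6 drops to a single bond, and C3-C4 drops to a single bond. C6-C3 rises to a double bond. C2-C7 drops from a triple to a double bond. The bonds to chlorine, to hydrogen and to the cyano groups stay as drawn, and both molecules end up whole in one product. That product, `N#C[C:7]1=[C:2](C#N)[C@:9]2(Cl)[CH:6]=[CH:3][C@H:4]1C2`, is bicyclic: a new six-membered carbon ring, bridged across C4 and C9 by the methylene carbon. C9 bears chlorine and C4 bears hydrogen at the two bridgeheads, the cyano groups stand on the double bond C2-C7, and C6 and C3 each bear one hydrogen on the double bond between them. C4 and C9 are drawn as stereocentres.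
Both barriers count from the separated molecules, at B3LYP-D3(BJ)/def2-SVP in the gas phase, with geometries and harmonic frequencies of that level; in this class two molecules meet at the saddle point. Added here is the change in zero-point energy, the energy that a molecule's vibrations keep even at absolute zero. A correction of +1.0 kcal/mol leads from 7.2 kcal/mol in electronic energy to 8.2 kcal/mol with zero-point energy. Over 78 counted reactions of the class: a median of +1.0 kcal/mol, +0.6 kcal/mol to +1.2 kcal/mol for four in five. Among these reactions a correction of +1.0 kcal/mol brought the electronic barrier to the one with zero-point energy, within a margin of 0.4 kcal/mol, in at least four cases in five. For this reaction the sum is 8.2 kcal/mol, the computed barrier 8.2 kcal/mol: a gap of 0.0 kcal/mol, inside the margin.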